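How high is the barrier for `CCOc1cc[n:4]cc1.C[CH:7](C)[Cl:1]>>CCOc1cc[n+:4]([CH:7](C)C)cc1.[Cl-:1]`, and what does its transition state look like?

The forecaster pictured N4 attacking C7 from the side opposite Cl1 in one concerted move. Let us keep that picture in mind and look closely at what is drawn.

The step drawn here, read from left to right, is a Menshutkin-type alkylation of an azine at nitrogen by an alkyl halide.

Partner A is `CCOc1cc[n:4]cc1`, which bears N4, and partner B is `C[CH:7](C)[Cl:1]`, which bears Cl1 and C7.

Partner A has a six-membered ring with an ethoxy group on the carbon opposite the ring nitrogen. In partner B, C7 carries Cl1, two methyl groups and one hydrogen. Two neutral molecules go in. What comes out is the ring cation `CCOc1cc[n+:4]([CH:7](C)C)cc1`, with the positive charge on N4, and the anion `[Cl-:1]`. Two bonds change: N4-C7 forms and C7-Cl1 breaks. The ethoxy group and the two methyl groups stay where they are drawn.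

Now follow the reasoning from those structures, one step at a time. The forecaster reasoned that a chloride as the leaving group would push the barrier up. It reasoned that the two methyl groups on C7 would stand in the way of the incoming nitrogen and raise the barrier further. The forecaster expected the ethoxy group to make N4 a better nucleophile than the parent ring, which should take a part of that barrier back. The forecaster judged that the transition state should be central, with N4-C7 and C7-Cl1 about equally far along their way. It expected C7-Cl1 to be clearly stretched from its starting length. The forecaster expected N4-C7 to be still clearly longer than the final bond. It concluded with one figure for the barrier and one length for each of these two bonds.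

Now we can go through the calculation in the same order as the structures, with geometry coming next and energy at the end. The two ends of the path give us our yardsticks: a C7-Cl1 distance of 1.86 Å at the reactant end of the path and an N4-C7 distance of 1.50 Å at the product end of the path.

Now look at the saddle point itself. The optimised structure has an N4-C7 distance of 2.37 Å at the transition state; the forecast of 2.10 Å for N4-C7 came out 0.27 Å too short. For the bond that breaks, the same structure has a C7-Cl1 distance of 2.46 Å; the forecast of 2.45 Å for C7-Cl1 came out 0.01 Å too short, which counts as a hit. The three reacting atoms make an angle N4-C7-Cl1 of 154° at the transition state.

Lengths are one measure of how far a bond has come, and bond orders are another. Bond orders are Wiberg bond orders in the IAO basis, at B3LYP-D3(BJ)/ma-def2-SVP (with p functions on hydrogen). The saddle point carries N4-C7 with a bond order of 0.21 at the transition state and C7-Cl1 with a bond order of 0.39. N4-C7 has covered 23% of the way to its product bond order, and C7-Cl1 has covered 58% of the way to its product bond order. The bonds are thus less evenly advanced than in the forecast, which had them about equally far along. The two forming and breaking bonds have made 41% of their change in bond order on average. The blind forecast that the transition state would be central holds: the saddle point is central. At the transition state, N4-C7 is less advanced than C7-Cl1, with a synchronicity of 0.57 at the transition state. Along the path the bonds change in one stage, and along the path C7-Cl1 changes before N4-C7.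

That leaves the energy, and energies need a convention. Unless something else is named, an energy here is an electronic energy at ωB97M-V/def2-TZVP on geometries from B3LYP-D3(BJ)/ma-def2-SVP (with p functions on hydrogen) in a conductor-like polarizable continuum model of acetonitrile, and a barrier is counted from the complex of the two partners; the geometries were optimised in that medium too.

Start with what each partner contributes. Looking at the frontier orbitals, the gap from the HOMO of partner B to the LUMO of partner A at B3LYP-D3(BJ)/ma-def2-SVP (with p functions on hydrogen), 7.5 eV, is larger than the gap from the HOMO of partner A to the LUMO of partner B at B3LYP-D3(BJ)/ma-def2-SVP (with p functions on hydrogen), 7.1 eV. Turning to the cost of reaching the saddle point, the electronic distortion energy of partner B at B3LYP-D3(BJ)/ma-def2-SVP (with p functions on hydrogen) in a conductor-like polarizable continuum model of acetonitrile, 20.1 kcal/mol, is larger than that of partner A, 1.0 kcal/mol. The 1.0 kcal/mol of electronic energy to distort partner A, the 20.1 kcal/mol of electronic energy to distort partner B and the electronic interaction energy of -7.5 kcal/mol between them add up to the barrier of 13.6 kcal/mol in electronic energy above the separated molecules at B3LYP-D3(BJ)/ma-def2-SVP (with p functions on hydrogen) in a conductor-like polarizable continuum model of acetonitrile. Across the whole step, the calculation has a -16.3 kcal/mol reaction energy in electronic energy between the minima at the two ends of the path at ωB97M-V/def2-TZVP//B3LYP-D3(BJ)/ma-def2-SVP (with p functions on hydrogen) in a conductor-like polarizable continuum model of acetonitrile.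

Finally, here is the figure you asked about. The step carries a barrier in electronic energy above the complex of the two partners at ωB97M-V/def2-TZVP//B3LYP-D3(BJ)/ma-def2-SVP (with p functions on hydrogen) in a conductor-like polarizable continuum model of acetonitrile that comes to 25.1 kcal/mol; the blind forecast of 24.0 kcal/mol for the barrier in electronic energy above the complex of the two partners at ωB97M-V/def2-TZVP//B3LYP-D3(BJ)/ma-def2-SVP (with p functions on hydrogen) in a conductor-like polarizable continuum model of acetonitrile came out 1.1 kcal/mol too low, which counts as a hit.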